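`C[SiH:9](C)[CH2:5]/[CH:4]=[CH:2]/c1cccc(F)c1`

When the group on C2 is a 3-fluorophenyl group in one reaction and an isobutyl group in the other, which of the two bonds to the moving silicon differs at the transition state, and by how much?

The 3-fluorophenyl member is drawn as `C[SiH:9](C)[CH2:5]/[CH:4]=[CH:2]/c1cccc(F)c1>>C[SiH:9](C)[C@H:2](c1cccc(F)c1)[CH:4]=[CH2:5]`, and the isobutyl member as `CC(C)C/[CH:2]=[CH:4]/[CH2:5][SiH:9](C)C>>CC(C)C[C@H:2]([CH:4]=[CH2:5])[SiH:9](C)C`. In both, Si9 carries two methyl groups and a hydrogen and is bonded to C5, which is bonded to C4, and C4 is double-bonded to C2. The silicon moves from C5 to C2: the Si9-C2 bond forms and the Si9-C5 bond breaks in the same step. C5-C4 rises to a double bond, and C4-C2 drops to a single bond. The varied group sits on C2, an atom that gains a bond to Si9, and stands two bonds away from C5, the atom that loses Si9.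

Does the exchange alter the barrier? Does it show at Si9-C2, the bond at the group's own carbon, or at Si9-C5 as well?

As a convention for the energies below, unless something else is named, an energy here is an electronic energy at ωB97M-V/def2-TZVP on geometries from B3LYP-D3(BJ)/def2-SVP in the gas phase, and a barrier is counted from the reactant at its lowest located minimum. In the calculation, going from the isobutyl member to the 3-fluorophenyl member lowers the barrier in electronic energy above the reactant at its lowest located minimum at ωB97M-V/def2-TZVP//B3LYP-D3(BJ)/def2-SVP in the gas phase by 1.3 kcal/mol, from 48.9 kcal/mol to 47.6 kcal/mol.

Now to the two transition states. Start at C2, where in the optimised structures Si9-C2 at the transition state of the 3-fluorophenyl member, 2.40 Å, is longer than that bond at the transition state of the isobutyl member, 2.36 Å. Then the bond at C5: here Si9-C5 at the transition state of the 3-fluorophenyl member, 2.47 Å, is longer than that bond at the transition state of the isobutyl member, 2.35 Å. Each member also has its own pair of distances to Si9. Si9-C2 at the transition state of the 3-fluorophenyl member, 2.40 Å, is shorter than Si9-C5, 2.47 Å, while Si9-C2 at the transition state of the isobutyl member, 2.36 Å, and Si9-C5, 2.35 Å, are about the same.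

How far has each bond come? By bond order is meant the Wiberg bond order in the IAO basis, at B3LYP-D3(BJ)/def2-SVP. For the two members side by side, the mean share of their change in bond order that the two forming and breaking bonds have made at the transition state of the isobutyl member, 52%, and that at the transition state of the 3-fluorophenyl member, 54%, are about the same. Within each member, at the transition state of the 3-fluorophenyl member, Si9-C5 is further along than Si9-C2, and at the transition state of the isobutyl member, Si9-C2 is less advanced than Si9-C5.

How evenly do the bonds change? Computed for both saddle points, the synchronicity at the transition state of the 3-fluorophenyl member, 0.48, is smaller than that at the transition state of the isobutyl member, 0.55. As for the place on the path, the transition state is central in both members.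

Where does the step end? At the products of the two reactions, the reaction energy in electronic energy between the separate, relaxed molecules of the two sides at ωB97M-V/def2-TZVP//B3LYP-D3(BJ)/def2-SVP in the gas phase for the 3-fluorophenyl member, 3.7 kcal/mol, is higher than that for the isobutyl member, 2.6 kcal/mol.

Does the Si9-C5 distance at the transition state go along with the barrier in this pair?

In this pair the lower barrier in electronic energy above the reactant at its lowest located minimum at ωB97M-V/def2-TZVP//B3LYP-D3(BJ)/def2-SVP in the gas phase goes with the longer Si9-C5 distance at the transition state.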